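`C[O:4][C@@:2]1(COC(F)(F)F)[N:9]=[N:5]1`

Notes to self on this one. C2 carries a methoxy group through O4 and a chain that runs from a methylene carbon through an ether oxygen to a trifluoromethyl group; its remaining two bonds go to N9 and N5. Written out, the step is `C[O:4][C@@:2]1(COC(F)(F)F)[N:9]=[N:5]1>>C[O:4][C:2]COC(F)(F)F.[N:9]#[N:5]`. The step drawn here, read from left to right, is a loss of dinitrogen from a diazirine to a carbene.

The reactant, `C[O:4][C:2]1(COC(F)(F)F)[N:9]=[N:5]1`, holds a three-membered ring. Its members are C2, N9 and N5, and the ring's double bond lies between the two nitrogens, neither of which bears a further substituent. No formal charge appears in either drawing. On the product side stand two separate molecules. One is `C[O:4][C:2]COC(F)(F)F`, the carbene: C2 there has two partners, O4 and the methylene carbon, and no hydrogen. The other is `[N:9]#[N:5]`, dinitrogen, made up of N9 and N5. C2-N9 breaks, and C2-N5 breaks. N9-N5 rises to a triple bond. No pair of atoms is newly bonded on the product side.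

One set of geometries, optimised at B3LYP-D3(BJ)/def2-SVP, serves both levels; the comparison is of electronic energies in the gas phase; a reaction energy is the difference between the separate, relaxed molecules of the two sides. At M06-2X/def2-TZVP this step's reaction energy is 0.7 kcal/mol; at ωB97M-V/def2-TZVP it is -1.9 kcal/mol; the shift is -2.6 kcal/mol; the two levels give the reaction energy opposite signs. For this class (107 counted steps), the shift has a median of -2.6 kcal/mol, eight of ten from -2.9 kcal/mol to -1.8 kcal/mol; among those counted, this step lies inside that span. For a further step of this class, take 2.6 kcal/mol off its reaction energy at M06-2X/def2-TZVP to estimate the one at ωB97M-V/def2-TZVP, usually to within 0.8 kcal/mol, as far as that span reaches from the median; such a margin covers the move from one level to the other and says nothing of the error left at the second. Worked on this step, 0.7 kcal/mol less 2.6 kcal/mol makes -1.9 kcal/mol: the value at ωB97M-V/def2-TZVP, to the tenth.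

How often such an estimate holds was counted on some computed cases of the class; for further cases it may hold less often.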